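A: Take this step: `CC(C)[C:5]([C:9](=[OH+])[CH:7]=[CH2:8])=[CH2:2]>>CC(C)[C:5]1=[C:9](O)[CH+:7][CH2:8][CH2:2]1`. C9 bears the protonated carbonyl oxygen, with the formal positive charge drawn on that oxygen, and its two carbon neighbours are C5 and C7.

B: What sits on those two neighbours?

A: C5 carries an isopropyl group and is double-bonded to the methylene end C2. C7 carries one hydrogen and is double-bonded to the methylene end C8. So an alkene arm stands on each side of C9.

B: Does the isopropyl group take part in any bond change?

A: It stands on C5, and its branch, a carbon with two methyl groups, comes through the step as drawn on both sides.

B: What does the other side look like?

A: The product is `CC(C)[C:5]1=[C:9](O)[CH+:7][CH2:8][CH2:2]1`, a ring of five carbons: C5, C9, C7, C8 and C2. The hydroxyl group stands on C9, the isopropyl group stays on C5, and the formal positive charge is drawn on C7. The ring double bond lies between the carbons that bear the isopropyl and hydroxyl groups.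

B: Which bond is new, then?

A: C8-C2 forms, joining the two methylene ends, so the open chain closes to a ring. One bond forms and none breaks.

B: Do the hydrogens stay where they are?

A: Yes, C7 keeps its one hydrogen, C8 and C2 keep two each, and the oxygen keeps its hydrogen as the hydroxyl group.

B: How high is the barrier to that closure?

A: Energies are electronic, at B3LYP-D3(BJ)/def2-SVP; the barrier is counted from the minimum at the reactant end of the path; each number in a solvent rests on single points at the gas-phase geometries and is set against the gas phase; 0.5 kcal/mol or less counts as about the same. The calculation finds a barrier of 13.9 kcal/mol in the gas phase for this ring closure.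

B: The partners in the new bond, C8 and C2, each carry two hydrogens as drawn.

A: For acetonitrile, the conductor-like model raises the barrier by 0.2 kcal/mol; SMD lowers it by 1.0 kcal/mol: the first counts as about the same as in the gas phase. For toluene, the conductor-like model raises the barrier by 0.1 kcal/mol; SMD lowers it by 0.9 kcal/mol: the first counts as about the same as in the gas phase. In the conductor-like model the barrier comes out about the same in acetonitrile and in toluene: 0.1 kcal/mol apart.

B: By charge is meant the IAO charge.

A: The labelled atoms are the chain carbons C2, C5, C7, C8 and C9 as drawn: C8-C2 forms, while C8-C7 and C5-C2 each drop to a single bond. Signs aside, the labelled atoms bear about as much charge at the transition state as at the reactant end of the path. Of every 100 steps computed alike whose labelled atoms bear about as much charge, signs aside, at the transition state, acetonitrile in the conductor-like model lowers the barrier in 55, leaves it about the same in 33 and raises it in 12: this step is one of the 33 with about the same barrier; in SMD acetonitrile lowers this step's barrier.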